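`[CH2:9]=[N+:5]=[N-:7].C[C:2](C=O)=[CH2:1]`

Ring of five atoms at the transition state: C9, N5, N7, C2 and C1, in that order around, and there the formyl group's C=O is s-cis to the reacting C1-C2 double bond. Three of the five come from the diazo molecule, two from the alkene.

Partner one is diazomethane, `[CH2:9]=[N+:5]=[N-:7]`. C9 is a methylene carbon, double-bonded to N5, which carries the formal plus charge. N5 is double-bonded in turn to the terminal N7, which carries the formal minus charge. This molecule has no other groups.

Partner two is methacrolein, `C[C:2](C=O)=[CH2:1]`. C1 is the bare methylene end of the alkene. C2 is the substituted end and bears two groups, a methyl group and a formyl group. The formyl carbon is joined directly to C2, and the formyl group stays outside the ring of reacting atoms.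

All of this is one step. C9-C1 forms, joining the two methylene carbons, and N7-C2 forms, joining the terminal nitrogen to the substituted alkene carbon. C9-N5 drops to a single bond, and C1-C2 drops to a single bond. The link between N5 and N7 is drawn as a double bond on both sides of the arrow, but the formal charges on those two atoms are gone from the drawn product.

The product is `C[C@@:2]1(C=O)[N:7]=[N:5][CH2:9][CH2:1]1`, a neutral five-membered ring. Going round it: C2, N7, N5, C9, C1, and back to C2. N7 and N5 are the doubly bonded pair, and C9 and C1 are two adjacent methylene groups. C2 is now a ring carbon bonded to N7 and C1, and it still carries the methyl group and the formyl group, both outside the ring. With four different groups on it, C2 is a stereocentre, drawn here as one mirror form.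

This reaction's class has a card, which rests on 55 reactions of our own computing; each is, as drawn, a 1,3-dipolar cycloaddition of a diazo compound to an alkene, and has a path that joins its two ends; all of them are computed here along the path that bonds the substituted carbon of the alkene to the nitrogen end of the dipole, pair a diazo compound with a 1,1-disubstituted alkene, and vary in the group on the diazo carbon and in the second group on the carbon that bears a methyl group. A barrier counts from the separated molecules; all energies are electronic, at ωB97M-V/def2-TZVP//B3LYP-D3(BJ)/def2-SVP in the gas phase. From 11.4 kcal/mol to 22.4 kcal/mol run the middle eight tenths of the card's barriers; the median of all is 16.9 kcal/mol. The card's test on itself: each member is left out in turn and given the median of the others; the mean absolute error is 3.8 kcal/mol, and 31% of the estimates lie within two kcal/mol. For this reaction the estimate, the median of the other members, is 16.9 kcal/mol. Computed for this reaction itself, the barrier is 12.3 kcal/mol. Against the card's middle eight tenths this barrier lies inside the span. At 4.6 kcal/mol too high, the estimate's miss is larger than the card's mean error of 3.8 kcal/mol. At the saddle point, C9-C1 measures 2.11 Å to 2.24 Å in eight of ten of the card's reactions, 2.20 Å by the card's estimate and 2.15 Å in the calculation; N7-C2 measures 2.21 Å to 2.47 Å in eight of ten of the card's reactions, 2.32 Å by the card's estimate and 2.54 Å in the calculation. Judged by how far the bond changes have come, the transition state is early.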